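Start with which groups sit on the reacting atoms in `COC(=O)[C:4]#[N+:9][S-:7].O=C/[CH:5]=[CH:6]/c1ccco1>>COC(=O)[C:4]1=[N:9][S:7][C@@H:6](c2ccco2)[C@@H:5]1C=O`. C4 carries the methyl ester group and is joined by a triple bond to N9, and N9 is joined to S7 by a single bond. As drawn, N9 bears a formal plus charge and S7 a formal minus charge. That makes the left-hand molecule a nitrile sulfide. In the right-hand molecule, C5 carries the aldehyde group, C6 carries the furan ring, and a double bond joins C5 to C6.

What do you have to work with? The chain C4, N9, S7 has two ends, and the double bond has two ends as well. Which end meets which? Read the product: C4 is bonded to C5 and S7 is bonded to C6. So the carbon with the ester group now stands next to the carbon with the aldehyde group, and the sulfur stands on the carbon with the furan ring. Two bonds form, C4-C5 and S7-C6. Count the atoms of the new ring in the product: C4, N9, S7, C6 and C5 make five.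

What becomes of the bonds that were there? C4-N9 drops to a double bond, and C5-C6 drops to a single bond in the same step. And the formal charges? N9 and S7 are neutral in the product as drawn, and S7 has two single bonds, one to N9 and one to C6. The ester group, the aldehyde group and the furan ring come through unchanged, while C5 and C6 are now stereocentres, each with one hydrogen.

How high a barrier stands between these two molecules and `COC(=O)[C:4]1=[N:9][S:7][C@@H:6](c2ccco2)[C@@H:5]1C=O`? No structure was relaxed in a solvent: each number there rests on single points at the gas-phase geometries and is set against the gas phase; energies are electronic, at B3LYP-D3(BJ)/def2-SVP, the barrier counted from the complex of the two partners; 0.5 kcal/mol or less counts as about the same. The calculation gives this step a barrier of 6.4 kcal/mol in the gas phase. Acetonitrile raises the barrier by 0.6 kcal/mol in the conductor-like model and raises it by 1.0 kcal/mol in SMD. Toluene raises the barrier by 0.3 kcal/mol in the conductor-like model and raises it by 1.0 kcal/mol in SMD: the first counts as about the same as in the gas phase. Between the two solvents in the conductor-like model the barrier differs by 0.3 kcal/mol, which counts as about the same. Charges are IAO charges. The labelled atoms are the ester-bearing carbon C4, the alkene carbons C5 and C6, the sulfur S7 and the nitrogen N9: C4-C5 and S7-C6 form at them, C4-N9 drops to a double bond, and C5-C6 drops to a single bond. At the transition state the labelled atoms bear 0.15 e more charge, signs aside, than at the reactant end of the path. Of every 100 steps computed alike whose labelled atoms bear over 0.10 e more charge, signs aside, at the transition state, acetonitrile in the conductor-like model lowers the barrier in 64, leaves it about the same in 20 and raises it in 16: this step is one of the 16 with the higher barrier; in SMD acetonitrile raises this step's barrier.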